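In `C/[N+:9]([CH2-:10])=[CH:2]/[C:5](C)=[O:8].c1cncc([C:4]#[CH:6])c1>>C[N:9]1[CH2:10][C:4](c2cccnc2)=[CH:6][C@H:2]1[C:5](C)=[O:8]`, C2 carries an acetyl group with its carbonyl carbon C5 and oxygen O8, C10 is a bare methylene end, and N9 between them bears a methyl group. On the alkyne, C4 bears the pyridyl ring and C6 bears a hydrogen. As drawn, from left to right, this step is a 1,3-dipolar cycloaddition of an azomethine ylide to an alkyne. Two bonds form, C2-C6 and C10-C4. C6-C4 is drawn triple in the alkyne and double in the product, and C2-N9 is drawn double in the ylide and single in the product. The product holds a five-membered ring of four carbons and one nitrogen.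

The forecaster reasoned that conjugation of the acetyl group with the dipole would lower the barrier a little. The barrier should be that of a stabilized ylide adding to a mildly activated aryl alkyne. The forecaster expected a strongly downhill step, since two carbon-carbon sigma bonds would replace pi bonding and the charge separation of the ylide would be quenched. Loss of acetyl conjugation at C2 should temper that only slightly.

How high is the saddle point? What follows is electronic energy at ωB97M-V/def2-TZVP on geometries from B3LYP-D3(BJ)/def2-SVP in the gas phase wherever nothing else is named, with each barrier counted from the separated molecules. The calculation gives a 5.7 kcal/mol barrier in electronic energy above the separated molecules at ωB97M-V/def2-TZVP//B3LYP-D3(BJ)/def2-SVP in the gas phase. The blind forecast of 10.0 kcal/mol for the barrier in electronic energy above the separated molecules at ωB97M-V/def2-TZVP//B3LYP-D3(BJ)/def2-SVP in the gas phase lies 4.3 kcal/mol over the calculated value.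

The kinds of energy come next. The first entry is a 6.3 kcal/mol barrier in electronic energy with zero-point energy above the separated molecules at ωB97M-V/def2-TZVP//B3LYP-D3(BJ)/def2-SVP in the gas phase. The enthalpy of activation is the difference in enthalpy between the saddle point and the reactants: electronic energy plus zero-point energy plus thermal energy and a pressure-volume term. That quantity comes to a 6.2 kcal/mol barrier in enthalpy above the separated molecules at ωB97M-V/def2-TZVP//B3LYP-D3(BJ)/def2-SVP in the gas phase. Free energy brings an 18.0 kcal/mol barrier in free energy (harmonic, 1 atm) above the separated molecules at ωB97M-V/def2-TZVP//B3LYP-D3(BJ)/def2-SVP in the gas phase. For the low modes, the alternative treatment yields a 19.6 kcal/mol barrier in free energy (low modes after Grimme, 1 atm) above the separated molecules at ωB97M-V/def2-TZVP//B3LYP-D3(BJ)/def2-SVP in the gas phase. The standard state is the remaining choice, with a 16.1 kcal/mol barrier in free energy (harmonic, 1 M) above the separated molecules at ωB97M-V/def2-TZVP//B3LYP-D3(BJ)/def2-SVP in the gas phase and a 17.7 kcal/mol barrier in free energy (low modes after Grimme, 1 M) above the separated molecules at ωB97M-V/def2-TZVP//B3LYP-D3(BJ)/def2-SVP in the gas phase.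

The next question is how far the level of theory moves the barrier. With the saddle point and the minima on both sides kept as optimised at B3LYP-D3(BJ)/def2-SVP, the barrier in electronic energy above the separated molecules in the gas phase comes to 2.3 kcal/mol at B3LYP-D3(BJ)/def2-SVP, 4.6 kcal/mol at M06-2X/6-311+G(d,p), 6.1 kcal/mol at ωB97X-D/6-311+G(d,p) and 5.7 kcal/mol at ωB97M-V/def2-TZVP. In electronic energy in the gas phase, the change from B3LYP-D3(BJ)/def2-SVP to M06-2X/6-311+G(d,p)//B3LYP-D3(BJ)/def2-SVP raises the barrier, counted from the separated molecules, by 2.3 kcal/mol. Likewise, in electronic energy in the gas phase, the change from B3LYP-D3(BJ)/def2-SVP to ωB97X-D/6-311+G(d,p)//B3LYP-D3(BJ)/def2-SVP raises the barrier, counted from the separated molecules, by 3.8 kcal/mol.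

Continuum solvent enters last. Going from the gas phase to a conductor-like polarizable continuum model of acetonitrile at B3LYP-D3(BJ)/def2-SVP, in electronic energy, raises the barrier, counted from the separated molecules, by 2.6 kcal/mol, and going from the gas phase to the SMD (solvation model based on density) continuum model of acetonitrile at B3LYP-D3(BJ)/def2-SVP, in electronic energy, raises the barrier, counted from the separated molecules, by 2.1 kcal/mol. For the second solvent, going from the gas phase to a conductor-like polarizable continuum model of toluene at B3LYP-D3(BJ)/def2-SVP, in electronic energy, raises the barrier, counted from the separated molecules, by 1.4 kcal/mol, and going from the gas phase to the SMD (solvation model based on density) continuum model of toluene at B3LYP-D3(BJ)/def2-SVP, in electronic energy, raises the barrier, counted from the separated molecules, by 1.3 kcal/mol.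

The step ends with a reaction energy of -54.3 kcal/mol in electronic energy between the minima at the two ends of the path at B3LYP-D3(BJ)/def2-SVP in the gas phase. The calculation also has a reaction energy of -59.9 kcal/mol in electronic energy between the minima at the two ends of the path at ωB97M-V/def2-TZVP//B3LYP-D3(BJ)/def2-SVP in the gas phase. It further shows a reaction energy of -71.7 kcal/mol in electronic energy between the separate, relaxed molecules of the two sides at ωB97M-V/def2-TZVP//B3LYP-D3(BJ)/def2-SVP in the gas phase. The blind forecast of -58.0 kcal/mol for the reaction energy in electronic energy between the separate, relaxed molecules of the two sides at ωB97M-V/def2-TZVP//B3LYP-D3(BJ)/def2-SVP in the gas phase lies 13.7 kcal/mol over the calculated value.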